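`Fc1ccc(/[CH:9]=[CH:6]/[CH2:5][B:1](F)F)cc1`

Notes to self. B1 carries two fluorines and sits on the methylene carbon C5. C5 is joined to C6, C6 is double-bonded to C9, and C9 carries a hydrogen and the para-fluorophenyl ring. The step as drawn: `Fc1ccc(/[CH:9]=[CH:6]/[CH2:5][B:1](F)F)cc1>>Fc1ccc([C@H:9]([B:1](F)F)[CH:6]=[CH2:5])cc1`. On the right, B1 sits on C9, which keeps the ring, and C5 and C6 make a terminal vinyl group. So B1-C9 forms and B1-C5 breaks, C5-C6 rises to a double bond and C6-C9 drops to a single bond. The step drawn here, read from left to right, is a 1,3-borotropic shift of an allylboron compound.

From the structures alone, the forecaster pictured B1 passing from C5 to C9 in one continuous motion. It reasoned that nothing in the structures pointed to an intermediate, so the path should run in one stage. It expected the two bond changes to be coupled, with neither clearly leading. The forecaster argued that the fluorines on B1 would donate lone-pair density into the empty p orbital on boron. That donation should blunt the electrophilicity of boron and raise the barrier. The forecaster reasoned that the reactant would lose the conjugation of the ring with the C6-C9 double bond. It expected the benzylic position of the new bond to repay that loss only in part, so the step should be uphill in electronic energy. That should push the transition state toward the product side. The forecaster concluded that the transition state would be late.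

Now the path from the reactant end. From here on, unless the sentence names something else, read every energy as electronic energy at B3LYP-D3(BJ)/def2-SVP in the gas phase and every barrier as measured from the minimum at the reactant end of the path. Also, by bond order is meant the Wiberg bond order in the IAO basis.

Where does the transition state lie? The transition state comes at 54% of the stretch of the path in which the bonds change. The atoms to watch there are B1, C5 and C9: once 54% of the stretch of the path in which the bonds change lies behind, the electronic energy at B3LYP-D3(BJ)/def2-SVP in the gas phase has come to 32.8 kcal/mol above the minimum at the reactant end of the path; B1-C9 measures 1.80 Å (bond order 0.53), B1-C5 measures 1.87 Å (0.49). The blind forecast that the transition state would be late does not hold: judged by how far the bond changes have come at the transition state, 53% on average (under 40% early, over 60% late), the transition state is central; the per cent of the stretch says where it lies on the way, which is another measure.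

How high is this saddle point? The calculation comes out with a 31.6 kcal/mol barrier at ωB97M-V/def2-TZVP//B3LYP-D3(BJ)/def2-SVP in the gas phase, in electronic energy, above the minimum at the reactant end of the path, next to a 32.8 kcal/mol barrier at B3LYP-D3(BJ)/def2-SVP in the gas phase, in electronic energy, above the minimum at the reactant end of the path. The blind forecast of 27.0 kcal/mol for the barrier in electronic energy above the minimum at the reactant end of the path at B3LYP-D3(BJ)/def2-SVP in the gas phase proved 5.8 kcal/mol too low.

As to the sequence of the two boron bonds, the blind forecast that the two bonds would change together along the path is left without a verdict here. For the shape of the path, the forecast that the path would run in one stage holds: along the path the bonds change in one stage.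

Then back to B1, C5 and C9: once 97% of the stretch of the path in which the bonds change lies behind, the electronic energy at B3LYP-D3(BJ)/def2-SVP in the gas phase has come to 14.8 kcal/mol above the minimum at the reactant end of the path; B1-C9 measures 1.57 Å (bond order 0.90), B1-C5 measures 2.52 Å (0.09). At 97% of that stretch the path is not yet at its end: the energy there lies 8.3 kcal/mol above the minimum at the product end of the path. The calculation gives a reaction energy of 6.5 kcal/mol at B3LYP-D3(BJ)/def2-SVP in the gas phase, in electronic energy, between the minima at the two ends of the path.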